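The groups at the reacting atoms can be read straight off the drawing: `N#CC[N+:5]([B-:6](Cl)(Cl)[CH2:8][CH:3]=[CH2:9])=[CH2:7]>>N#CC[N:5]([B:6](Cl)Cl)[CH2:7][CH2:9][CH:3]=[CH2:8]`. The step drawn here, read from left to right, is a transfer of the allyl group from boron to the imine carbon within the adduct of an allylborane with an imine, over a ring of six, giving an aminoborane. The left-hand structure is one molecule, uncharged overall, with two formal charges in it: minus on B6 and plus on N5. B6 carries two chlorine atoms as well as the allyl group, which it holds through the methylene carbon C8. N5 carries a cyanomethyl group and is double-bonded to C7, a methylene carbon. The other end of the allyl group is C9, a methylene carbon double-bonded to C3. The right-hand structure is also one molecule, and it carries no formal charge. N5 there holds a chain of four carbons, whose atoms run C7, C9, C3, C8 outward from the nitrogen. The new bond is C9-C7, between two methylene carbons that stand at the ends of double bonds on the left. The bond that is gone is C8-B6. C3-C8 rises to a double bond, C9-C3 drops to a single bond, and N5-C7 drops to a single bond. C8 is now the terminal methylene carbon of the chain's alkene. A reaction energy here is the product side's energy less the reactant side's, taken between the reactant and the product, each at its lowest located minimum; the class is one in which one molecule becomes another; geometries, harmonic frequencies and energies are all computed at B3LYP-D3(BJ)/def2-SVP in the gas phase; 298.15 K, every species an ideal gas at 1 atm; the entropy term means minus the temperature times the entropy of the product side less that of the reactant side, so lost entropy shows as a plus. The correction of this step is +1.7 kcal/mol: its reaction energy is -24.8 kcal/mol in electronic energy and -23.1 kcal/mol in free energy. Class aside, over 17,607 computed steps in which one molecule becomes another, none larger than 26 non-hydrogen atoms, +0.1 kcal/mol is the median correction, and from -1.6 kcal/mol to +3.1 kcal/mol lie four in five; where no class is known, the rule by the count of molecules adds nothing to the electronic reaction energy; keep a margin of 3.0 kcal/mol. In this class by itself 192 steps are counted: a median correction of +1.5 kcal/mol, with four in five from +0.5 kcal/mol to +2.6 kcal/mol; this step's own correction lies inside that range. To estimate the reaction energy in free energy of a further step of this class, add 1.5 kcal/mol to its electronic reaction energy and allow a margin of 1.1 kcal/mol, the greatest distance from the median inside that range; at least four in five of the counted steps lie within it; the two margins come from how far the corrections scatter; the error of the level itself is in neither; the class's margin, 1.1 kcal/mol, is more than half of its median correction's 1.5 kcal/mol: the class's rule tells the sign of the correction rather than its size. Here the rule by the count of molecules leaves -24.8 kcal/mol as it stands, and the calculation gives -23.1 kcal/mol: a gap of 1.7 kcal/mol, inside that rule's margin of 3.0 kcal/mol. The class's rule on this step: -24.8 kcal/mol plus 1.5 kcal/mol gives -23.3 kcal/mol, which lies 0.2 kcal/mol from the computed -23.1 kcal/mol, inside the class's margin of 1.1 kcal/mol; of the two the class's rule lands nearer.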